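`CC(=O)[N-:7]/[N+:6](C)=[N:1]/C(F)(F)F.FC(F)[C:4]#[CH:5]>>CC(=O)[N:7]1[N:6](C)[N:1](C(F)(F)F)[CH:5]=[C:4]1C(F)F`

`CC(=O)[N-:7]/[N+:6](C)=[N:1]/C(F)(F)F.FC(F)(F)[C:4]#[CH:5]>>CC(=O)[N:7]1[N:6](C)[N:1](C(F)(F)F)[CH:5]=[C:4]1C(F)(F)F`

Taken from left to right as drawn, the one reaction is a 1,3-dipolar cycloaddition of an azimine to an alkyne and so is the other.

The difluoromethyl member and the trifluoromethyl member differ in one group, the one on C4 of the alkyne: a difluoromethyl group in the difluoromethyl member, a trifluoromethyl group in the trifluoromethyl member. On the left-hand side of each reaction stand two separate molecules. One is the same azimine in both members, an open chain of the three nitrogen atoms N7, N6 and N1. N7 carries the acetyl group and a formal negative charge, N6 carries a methyl group and a formal positive charge, and N1, doubly bonded to N6, carries a trifluoromethyl group. The other molecule is a terminal alkyne with the triple bond C5-C4, and C5 bears the hydrogen. On the right-hand side stands one neutral molecule in each member, a five-membered ring of N7, N6, N1, C5 and C4. This ring has two bonds that the left-hand side lacks: N1-C5 and N7-C4. As drawn, no bond of the left-hand side is lost altogether: N1-N6 drops to a single bond, and C5-C4 drops from a triple to a double bond. The changed group stands directly on C4, an atom whose bonds change: on the left-hand side on an alkyne carbon, on the right-hand side on the ring carbon joined to N7 and C5.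

The reaction energies compared are electronic ones, for the gas phase; a reaction energy is, for both members, the difference between the separate, relaxed molecules of the two sides, left-hand side subtracted from right-hand side; lower means more negative or less positive, and a lower member is named only where the two differ by more than 1.0 kcal/mol; the same structures, those optimised at B3LYP-D3(BJ)/def2-SVP, are used at both levels. The difluoromethyl member has a reaction energy of -72.2 kcal/mol at B3LYP-D3(BJ)/def2-SVP, the trifluoromethyl member one of -69.0 kcal/mol, so that the difluoromethyl member lies 3.2 kcal/mol lower. At B3LYP-D3(BJ)/def2-TZVP the difluoromethyl member shows a reaction energy of -61.4 kcal/mol, the trifluoromethyl member one of -58.1 kcal/mol; the difluoromethyl member's reaction energy is the lower of the two, by 3.3 kcal/mol. Subtracting the difluoromethyl member's reaction energy from the trifluoromethyl member's gives the energy of a formal exchange: the trifluoromethyl member's reaction forwards, the difluoromethyl member's backwards. The step from B3LYP-D3(BJ)/def2-SVP to B3LYP-D3(BJ)/def2-TZVP changes the reaction energy of the difluoromethyl member by +10.8 kcal/mol and that of the trifluoromethyl member by +10.9 kcal/mol; the difference was +3.2 kcal/mol and becomes +3.3 kcal/mol: a change of 0.1 kcal/mol. In this class, where 570 pairs of 377 reactions are counted, one reaction energy shifts by 9.5 kcal/mol and a pair's difference by 1.1 kcal/mol (median sizes); in eight pairs out of ten the difference changes by 1.8 kcal/mol at most; ranking is possible at B3LYP-D3(BJ)/def2-SVP for 447 pairs: at B3LYP-D3(BJ)/def2-TZVP the ranking comes out the same in 411, opposite in none, too close to call in 36; that count includes this pair. Looking ahead to the next pair of this class, no correction is applied: the difference at B3LYP-D3(BJ)/def2-SVP is taken over at B3LYP-D3(BJ)/def2-TZVP, and eight times out of ten that misses by 1.8 kcal/mol or less; in 411 of the 447 ranked pairs the lower member stays the same; the 1.1 kcal/mol of a difference compares with 9.5 kcal/mol for a reaction energy on its own: at least double; the counts compare one setting with the other and give no verdict on either level. Held against that rule, this pair's difference changes by 0.1 kcal/mol, within the rule's 1.8 kcal/mol; and the difluoromethyl member keeps the lower reaction energy from B3LYP-D3(BJ)/def2-SVP to B3LYP-D3(BJ)/def2-TZVP.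

How often such an estimate holds was counted on some computed cases of the class; for further cases it may hold less often.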